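`C=CC[N+:2](=[CH2:6])[O-:5].C[C:8]#[CH:7]>>C=CC[N:2]1[CH2:6][C:8](C)=[CH:7][O:5]1`

`C=CC[N+:2](=[CH2:6])[O-:5].CS[C:8]#[CH:7]>>C=CC[N:2]1[CH2:6][C:8](SC)=[CH:7][O:5]1`

The two reactions shown share their class: either one, taken from left to right as drawn, is a 1,3-dipolar cycloaddition of a nitrone to an alkyne.

One group separates the two reactions: the methyl member carries a methyl group on C8 of the alkyne, and the methylthio member carries a methylthio group, bound through sulfur, on C8. On the left-hand side of each reaction stand two molecules. One is the nitrone, in which N2 bears an allyl chain and a formal positive charge, is doubly bonded to the methylene carbon C6 and is singly bonded to O5, which bears a formal negative charge. The other is the terminal alkyne, with hydrogen on C7 and the varied group on C8. On the right-hand side stands one neutral molecule, built on a five-membered ring that runs N2, C6, C8, C7, O5 and back to N2. Two bonds are new there: C6-C8 forms, and O5-C7 forms. C6-N2 drops to a single bond, and C8-C7, triple on the left-hand side, is a double bond on the right-hand side. Both formal charges are gone. The varied group stands on C8 on both sides, directly on an atom whose bonds change; on the right-hand side, C8 is a ring atom bonded to C6 and C7.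

Neither the kind of energy nor the level changes: each number is an electronic reaction energy at B3LYP-D3(BJ)/def2-SVP; two reaction energies within 1.0 kcal/mol of each other are too close to call; otherwise the more negative one is named as the lower; one definition serves both members: right-hand side less left-hand side, taken between the separate, relaxed molecules of the two sides; reactants and products keep their gas-phase structures, and the solvent model is applied to these in a single-point calculation.

Taken in the gas phase, the reaction energy is -49.0 kcal/mol in the methyl member's case and -51.2 kcal/mol in the methylthio member's; the difference comes to 2.2 kcal/mol, and the lower value belongs to the methylthio member.

The reaction energies in a conductor-like polarizable continuum model of toluene are -46.2 kcal/mol (the methyl member) and -48.5 kcal/mol (the methylthio member), so that the methylthio member lies 2.3 kcal/mol lower.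

The difference, the methylthio member's reaction energy less the methyl member's, is what a formal exchange would cost or give: the methylthio member's reaction forwards together with the methyl member's backwards.

Between the gas phase and the conductor-like model of toluene the shifts in reaction energy are +2.8 kcal/mol for the methyl member, +2.7 kcal/mol for the methylthio member; the difference was -2.2 kcal/mol and becomes -2.3 kcal/mol: a change of 0.1 kcal/mol.

The count for this class covers 301 pairs built from 307 reactions: signs aside, the median is 2.9 kcal/mol for a reaction energy's shift and 0.2 kcal/mol for a difference's change, and 0.5 kcal/mol bounds the change in eight pairs out of ten; of 193 pairs with a lower member in the gas phase, that member is still the lower in the conductor-like model of toluene in 183, the other one in none, and the call is too close in 10; this pair was itself counted.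

In the case of one more pair from this class, the difference in the gas phase is kept as the estimate in the conductor-like model of toluene, with 0.5 kcal/mol either way covering eight cases out of ten; in 183 of the 193 ranked pairs the lower member stays the same; the 0.2 kcal/mol of a difference compares with 2.9 kcal/mol for a reaction energy on its own: at least double; agreement between the two settings is counted; the accuracy of the continuum model is a separate matter.

For this pair the rule is off by 0.1 kcal/mol, a miss within the 0.5 kcal/mol that covers eight pairs in ten; the ranking is the same both times: the methylthio member lies lower in the gas phase and in the conductor-like model of toluene.

How often such an estimate holds was counted on some computed cases of the class; for further cases it may hold less often.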